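`c1ccc(C[N:1]=[N+:8]=[N-:5])cc1.C[C:3]#[C:9]Br>>C[c:3]1[n:1](Cc2ccccc2)[n:8][n:5][c:9]1Br`

`CC(C)(C)[N:1]=[N+:8]=[N-:5].C[C:3]#[C:9]Br>>CC(C)(C)[n:1]1[n:8][n:5][c:9](Br)[c:3]1C`

The two reactions drawn here belong to one class: read from left to right, each is a 1,3-dipolar cycloaddition of an azide to an alkyne.

Both reactions start from the same alkyne, a three-carbon chain with a triple bond between C3 and C9, a methyl group on C3 and a bromine atom on C9. Each alkyne meets an organic azide, a chain of three nitrogen atoms in which N1 carries the substituent, N8 is the central atom with a formal positive charge, and N5 is the terminal atom with a formal negative charge. In each reaction two bonds form: N1-C3 joins the substituted end of the azide to the methyl-bearing alkyne carbon, and N5-C9 joins the terminal nitrogen to the bromine-bearing carbon. No bond breaks as drawn. The atoms N1, N8, N5, C9 and C3 close into a five-membered ring, a triazole. The one group changed is the substituent on N1, an atom that gains a bond: the benzyl member has a methylene carbon bearing a phenyl ring there, the tert-butyl member a carbon bearing three methyl groups. In each product the triazole carries the methyl group on C3, beside N1 with its benzyl or tert-butyl group, and the bromine atom on C9.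

A barrier means, for both members, the height above the separated molecules; two barriers that lie 1.0 kcal/mol or less apart count as too close to call; the barriers are told in electronic energy, all of them at B3LYP-D3(BJ)/def2-SVP; the energies in both media rest on the geometries optimised in the gas phase. The barriers in the gas phase are 15.2 kcal/mol for the benzyl member and 17.6 kcal/mol for the tert-butyl member; between the two lies a gap of 2.4 kcal/mol, the benzyl member being the lower. In a conductor-like polarizable continuum model of acetonitrile, the benzyl member has a barrier of 16.4 kcal/mol and the tert-butyl member one of 18.4 kcal/mol; the benzyl member's is the lower by 2.0 kcal/mol. Set against the gas phase, the conductor-like model of acetonitrile moves the benzyl member's barrier by +1.2 kcal/mol and the tert-butyl member's by +0.8 kcal/mol; the gap between the two, counted as the tert-butyl member's barrier less the benzyl member's, changes from +2.4 kcal/mol to +2.0 kcal/mol, by 0.4 kcal/mol. Taking the counted pairs of the class together, 420 pairs of 327 reactions, a gap moves by 0.3 kcal/mol in the median where a barrier moves by 2.0 kcal/mol (sizes alone), and by 0.8 kcal/mol or less in eight pairs of ten; 226 of the pairs have a gap that is called in the gas phase: in the conductor-like model of acetonitrile the order is kept in 185 of these, turned round in none and too close to call in 41; this pair is among those counted. Should a further pair of this class come up, what the gap is in the gas phase serves as the estimate in the conductor-like model of acetonitrile, and 0.8 kcal/mol is what eight of ten keep within; against a gap's 0.3 kcal/mol, a barrier's own median move is 2.0 kcal/mol: twice as much or more; these numbers are on the change of medium alone, not on how true the continuum model is. This pair's own move of the gap, 0.4 kcal/mol, lies within the 0.8 kcal/mol of eight in ten; the pair's order holds: the benzyl member has the lower barrier in the gas phase and in the conductor-like model of acetonitrile.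

How often such an estimate holds was counted on some computed cases of the class; for further cases it may hold less often.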